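The hydrogen member: `O=[C:7]1[CH2:9][CH:6]=[CH:1][CH2:5][O:2]1>>O=[C:7]=[O:2].[CH2:9]=[CH:6][CH:1]=[CH2:5]`. The 4-methoxyphenyl member: `COc1ccc([C:6]2=[CH:1][CH2:5][O:2][C:7](=O)[CH2:9]2)cc1>>COc1ccc([C:6]([CH:1]=[CH2:5])=[CH2:9])cc1.O=[C:7]=[O:2]`. The two reactions drawn here belong to one class: read from left to right, each is a retro-hetero-Diels-Alder loss of carbon dioxide from a 3,6-dihydro-2-pyranone to a diene.

Both members start from the same ring skeleton: a six-membered cyclic ester with one carbon-carbon double bond in it. Walking round the ring from the ester oxygen O2, you meet the carbonyl carbon C7, the methylene C9, the alkene carbons C6 and C1, and then the methylene C5, which is bonded back to O2. In both reactions two bonds break, C9-C7 and C5-O2, and the ring opens in two places. C7 leaves with its carbonyl oxygen and O2 as carbon dioxide, `O=[C:7]=[O:2]`. O2-C7 rises to a double bond. The four carbons left behind make up the diene chain: C9-C6 and C1-C5 each rise to a double bond, and C6-C1 drops to a single bond.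

The one thing changed is the group on C6. The hydrogen member has a hydrogen there; the 4-methoxyphenyl member has a benzene ring carrying a methoxy group at the para position. Neither breaking bond sits on C6. It stands next to C9, which loses its bond to C7, and C1 lies between it and C5. The hydrogen member gives the unsubstituted diene `[CH2:9]=[CH:6][CH:1]=[CH2:5]`. The 4-methoxyphenyl member gives the diene `[CH2:5]=[CH:1][C:6](=[CH2:9])c1ccc(OC)cc1`, with the aryl group on C6, an inner carbon of the chain.

Which barrier is the lower is said only for gaps over 1.0 kcal/mol; a barrier means, for both members, the height above the reactant at its lowest located minimum; electronic energy and the gas phase apply to every barrier here; the energies at both levels rest on the geometries optimised at B3LYP-D3(BJ)/def2-SVP. The barriers at B3LYP-D3(BJ)/def2-SVP are 40.3 kcal/mol for the hydrogen member and 35.4 kcal/mol for the 4-methoxyphenyl member; the 4-methoxyphenyl member's is the lower by 4.9 kcal/mol. At ωB97M-V/def2-TZVP one finds a barrier of 45.4 kcal/mol for the hydrogen member and of 41.0 kcal/mol for the 4-methoxyphenyl member: the 4-methoxyphenyl member has the lower barrier, by 4.4 kcal/mol. The barriers move by +5.1 kcal/mol for the hydrogen member and by +5.6 kcal/mol for the 4-methoxyphenyl member between B3LYP-D3(BJ)/def2-SVP and ωB97M-V/def2-TZVP; with its sign, as the 4-methoxyphenyl member's barrier less the hydrogen member's, the gap reads -4.9 kcal/mol and then -4.4 kcal/mol: a move of 0.5 kcal/mol. Over 387 counted pairs, made of 306 reactions of this class, by size, the median move is 5.7 kcal/mol for a barrier and 0.6 kcal/mol for a gap, and eight gaps of ten move by 1.3 kcal/mol or less; where the gap is called at B3LYP-D3(BJ)/def2-SVP, in 267 pairs, the order holds at ωB97M-V/def2-TZVP in 226, turns in none and is too close to call in 41; this pair is among those counted. When a further pair of the class is taken up, the estimate of the gap at ωB97M-V/def2-TZVP is the gap at B3LYP-D3(BJ)/def2-SVP, to within 1.3 kcal/mol in eight cases of ten; a single barrier is another matter: its median move, 5.7 kcal/mol, is at least twice the gap's, 0.6 kcal/mol; what is counted is what the change of level does to a pair's gap, not the error of either level. Here the gap moves by 0.5 kcal/mol, which is within the allowance of 1.3 kcal/mol; the 4-methoxyphenyl member has the lower barrier at B3LYP-D3(BJ)/def2-SVP and at ωB97M-V/def2-TZVP alike: the order holds.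

How often such an estimate holds was counted on some computed cases of the class; for further cases it may hold less often.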